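`FC(F)(F)O[C:8](COC/[CH:3]=[CH:4]/[CH:5]=[CH2:2])=[CH2:9]`

C2-C9 and C3-C8 are the two bonds that have to be made in `FC(F)(F)O[C:8](COC/[CH:3]=[CH:4]/[CH:5]=[CH2:2])=[CH2:9]>>FC(F)(F)O[C@:8]12COC[C@H:3]1[CH:4]=[CH:5][CH2:2][CH2:9]2`. In the same step, C2-C5, C4-C3 and C9-C8 each drops to a single bond, and C5-C4 rises to a double bond. As drawn, from left to right, this step is an intramolecular Diels-Alder reaction.

The four carbons C2, C5, C4 and C3 make up the diene, and C8 and C9 carry the double bond that meets it. Two methylene groups and an oxygen atom link C3 to C8, so both reacting units belong to one molecule. C8 also carries the oxygen of a trifluoromethoxy group. The drawn product holds a six-membered carbocycle of C2, C5, C4, C3, C8 and C9, and a five-membered ring containing the ether oxygen, and the two rings share C3-C8.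

The saddle point of this step was optimised at B3LYP-D3(BJ)/def2-SVP in the gas phase, as were the minima on both sides, and its ring fusion is cis. Each other level here is a single point on those geometries. How high is the barrier at the geometry's own level? What do the other two levels give for this same saddle point? And how far do their barriers stand from the first one?

The setting, unless another is named: electronic energy, B3LYP-D3(BJ)/def2-SVP, the gas phase, with a barrier measured from the reactant at its lowest located minimum. The step has to pass a 21.4 kcal/mol barrier at B3LYP-D3(BJ)/def2-SVP in the gas phase, in electronic energy, above the reactant at its lowest located minimum. A single point on the same saddle point and reactant yields a 26.7 kcal/mol barrier at B3LYP/6-31G(d)//B3LYP-D3(BJ)/def2-SVP in the gas phase, in electronic energy, above the reactant at its lowest located minimum. A further single point on those structures returns a 25.1 kcal/mol barrier at ωB97X-D/def2-SVP//B3LYP-D3(BJ)/def2-SVP in the gas phase, in electronic energy, above the reactant at its lowest located minimum.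

Now the reaction energies, in the same order of levels. For the drawn step the calculation has a reaction energy of -37.9 kcal/mol at B3LYP-D3(BJ)/def2-SVP in the gas phase, in electronic energy, between the reactant and the product, each at its lowest located minimum. The next level assigns the step a reaction energy of -33.3 kcal/mol at B3LYP/6-31G(d)//B3LYP-D3(BJ)/def2-SVP in the gas phase, in electronic energy, between the reactant and the product, each at its lowest located minimum. The remaining level assigns it a reaction energy of -46.0 kcal/mol at ωB97X-D/def2-SVP//B3LYP-D3(BJ)/def2-SVP in the gas phase, in electronic energy, between the reactant and the product, each at its lowest located minimum.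

What remains is the distance between the barriers. Set against B3LYP-D3(BJ)/def2-SVP, B3LYP/6-31G(d)//B3LYP-D3(BJ)/def2-SVP raises the barrier, counted from the reactant at its lowest located minimum, by 5.3 kcal/mol; both barriers are in electronic energy in the gas phase. For the remaining single point, set against B3LYP-D3(BJ)/def2-SVP, ωB97X-D/def2-SVP//B3LYP-D3(BJ)/def2-SVP raises the barrier, counted from the reactant at its lowest located minimum, by 3.7 kcal/mol; both barriers are in electronic energy in the gas phase.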